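`COc1ccccc1[C@@:8]1(C(F)(F)F)[CH2:4][C:7](=O)[O:2]1>>COc1ccccc1[C:8](C(F)(F)F)=[O:2].O=[C:7]=[CH2:4]`

`CC(=O)OC[C@:8]1(C(F)(F)F)[CH2:4][C:7](=O)[O:2]1>>CC(=O)OC[C:8](C(F)(F)F)=[O:2].O=[C:7]=[CH2:4]`

Each of the two reactions drawn here, read from left to right, is a [2+2] cycloreversion of a beta-lactone to a ketene and a carbonyl compound.

Both reactions share one core. Each reactant holds a four-membered lactone ring, with a trifluoromethyl group on its quaternary ring carbon. The ring runs from C8 through the methylene carbon C4 to the carbonyl carbon C7, then through the ring oxygen O2 and back to C8. In both members two bonds break, C4-C8 and O2-C7, and no bond forms between atoms that were apart. C4-C7 rises to a double bond. C8-O2 rises to a double bond.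

The one group that is changed stands directly on C8, a reacting atom that loses its bond to C4. In the 2-methoxyphenyl member, C8 carries a benzene ring, with a methoxy group on the ring carbon next to the point of attachment. In the acetoxymethyl member, C8 carries a methylene carbon, which is bonded to the ester oxygen of an acetate group.

C4 and C7, with the carbonyl oxygen on C7, leave as ketene, the same product from both members. C8 and O2 become the carbonyl group of a trifluoromethyl ketone that keeps the changed group: 2-methoxyphenyl trifluoromethyl ketone from the 2-methoxyphenyl member, acetoxymethyl trifluoromethyl ketone from the acetoxymethyl member.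

The kind of energy and the medium stay the same throughout: electronic energy, in the gas phase; a gap is called only where it is larger than 1.0 kcal/mol; a barrier means, for both members, the height above the reactant at its lowest located minimum; the energies at both levels rest on the geometries optimised at B3LYP-D3(BJ)/def2-SVP.

At M06-2X/def2-TZVP, the 2-methoxyphenyl member has a barrier of 61.8 kcal/mol and the acetoxymethyl member one of 54.0 kcal/mol; the gap is 7.8 kcal/mol, and the lower barrier is the acetoxymethyl member's.

At ωB97M-V/def2-TZVP the barrier is 62.8 kcal/mol for the 2-methoxyphenyl member and 54.3 kcal/mol for the acetoxymethyl member; between the two lies a gap of 8.5 kcal/mol, the acetoxymethyl member being the lower.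

Between M06-2X/def2-TZVP and ωB97M-V/def2-TZVP the two barriers move by +1.0 kcal/mol (the 2-methoxyphenyl member) and +0.3 kcal/mol (the acetoxymethyl member); taken as the acetoxymethyl member's barrier less the 2-methoxyphenyl member's, the gap is -7.8 kcal/mol at M06-2X/def2-TZVP and -8.5 kcal/mol at ωB97M-V/def2-TZVP, a move of 0.7 kcal/mol.

Over 170 counted pairs, made of 138 reactions of this class, 0.6 kcal/mol is the median size of a barrier's move and 0.5 kcal/mol that of a gap's; eight of ten gaps move by 0.9 kcal/mol or less; of the 134 pairs whose gap is called at M06-2X/def2-TZVP, the order is kept at ωB97M-V/def2-TZVP by 115, turned round by none and too close to call for 19; this pair is one of those counted.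

Should a further pair of this class come up, what the gap is at M06-2X/def2-TZVP serves as the estimate at ωB97M-V/def2-TZVP, and 0.9 kcal/mol is what eight of ten keep within; a barrier by itself moves by 0.6 kcal/mol in the median, more than a gap (0.5 kcal/mol) but less than twice as far; these numbers are on the change of level alone, not on how true either level is.

The gap of this pair moves by 0.7 kcal/mol, which lies within the 0.9 kcal/mol of eight in ten; the pair's order holds: the acetoxymethyl member has the lower barrier at M06-2X/def2-TZVP and at ωB97M-V/def2-TZVP.

How often such an estimate holds was counted on some computed cases of the class; for further cases it may hold less often.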